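A: In `CNC(=O)[C:1](/[CH:2]=[CH:5]/CCC[CH:8]=[CH2:6])=[CH2:9]>>CNC(=O)[C:1]1=[CH:2][C@@H:5]2CCC[C@@H:8]2[CH2:6][CH2:9]1` two bonds have to form, C5-C8 and C9-C6.

B: And what has to go?

A: No bond breaks outright. C5-C2, C1-C9 and C8-C6 are double bonds as drawn, and each drops to a single bond, while C2-C1 rises to a double bond.

B: Walk me along the chain. Which atoms carry what?

A: C1 bears the methylamide group and is double-bonded to the methylene end C9. C1 is also joined to C2, and C2 is double-bonded to C5, so C9, C1, C2 and C5 make up a diene.

B: And the other end of the molecule?

A: C5 carries a tether of three methylene groups that ends at C8. C8 is double-bonded to C6, a second methylene end, so C8 and C6 are a terminal alkene in the same molecule.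

B: So the two ends of the diene, C5 and C9, are the atoms that take the new bonds?

A: Yes. C5 bonds to C8 and C9 bonds to C6, so the two alkene carbons bridge the ends of the diene.

B: Which rings does that close in the product?

A: A six-membered ring of C1, C2, C5, C8, C6 and C9. The tether closes a second ring as well: C5, C8 and the three methylene groups make a five-membered ring, and the two rings share C5-C8.

B: What carbon-carbon double bond remains in the product?

A: One, between C1 and C2 in the six-membered ring. C5 and C8 each keep one hydrogen and are stereocentres as drawn.

B: How high is the barrier to all this?

A: No structure was relaxed in a solvent: each number there rests on single points at the gas-phase geometries and is set against the gas phase; energies are electronic, at B3LYP-D3(BJ)/def2-SVP, the barrier counted from the minimum at the reactant end of the path; 0.5 kcal/mol or less counts as about the same. The calculation finds a barrier of 16.2 kcal/mol in the gas phase.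

B: In the conductor-like model acetonitrile raises the barrier by 0.4 kcal/mol and toluene raises it by 0.2 kcal/mol: both count as about the same as in the gas phase.

A: In SMD acetonitrile raises the barrier by 0.4 kcal/mol and toluene raises it by 0.1 kcal/mol: both count as about the same as in the gas phase.

B: Which of the two continuum models is used, the conductor-like one or SMD, moves the barrier by no more than 0.5 kcal/mol for either solvent.

A: As drawn, the methylamide group stands on C1 on both sides of the reaction.

B: By charge is meant the IAO charge.

A: The labelled atoms are, as drawn, the six carbons C1, C2, C5, C6, C8 and C9: C5-C8 and C9-C6 form, C2-C1 rises to a double bond, and C5-C2, C1-C9 and C8-C6 each drop to a single bond.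

B: The labelled atoms bear about as much charge, whatever its sign, at the transition state as at the reactant end of the path. Of every 100 steps computed alike whose labelled atoms bear about as much charge, signs aside, at the transition state, acetonitrile in the conductor-like model lowers the barrier in 46, leaves it about the same in 36 and raises it in 18: this step is one of the 36 with about the same barrier; in SMD acetonitrile leaves this step's barrier about the same.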